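Begin with the ring of atoms in which the bonds change: six atoms make it up at the saddle point of this reaction, `C=[C:4](/[C:8](C)=[CH:1]\O)[CH:2](C)[CH3:3]>>C[CH:2]=[CH2:3].C=[C:4]=[C:8](C)[CH2:1]O`. What changes in this step is this: a carbon-hydrogen bond forms, a carbon-carbon bond breaks, a carbon-hydrogen bond breaks, two carbon-carbon single bonds become double bonds and a carbon-carbon double bond becomes a single bond; the class of this step holds steps that start from one molecule, taken from two public data sets and computed anew, that share one pattern of such changes with it. Of a structure only the changing bonds, and which of them have an atom in common, decide on membership; 10 non-hydrogen atoms is the largest member's size. What is the starting molecule, `C=[C:4](/[C:8](C)=[CH:1]\O)[CH:2](C)[CH3:3]`? It is an enol with a branched carbon chain. C1 carries the hydroxyl group and one hydrogen of its own, and a double bond joins it to C8. C8 bears a methyl group and is bonded to C4. C4 carries a methylene end by a double bond and is bonded to C2. C2 is the branching point: it bears one hydrogen, a methyl group and C3, and C3 is a second methyl carbon, with H3 among its three hydrogens. Which bonds change, then? The C3-H3 bond breaks and the C1-H3 bond forms. The C2-C4 bond breaks. C2-C3 rises to a double bond, C4-C8 rises to a double bond, and C8-C1 drops to a single bond. What do you have at the end? You have two molecules: propene, `[CH2:3]=[CH:2]C`, and an allene, `C=[C:4]=[C:8](C)[CH2:1]O`, in which C4 carries a double bond on each side and C1 bears the former H3 beside its hydroxyl group and its own hydrogen. One level throughout, B3LYP-D3(BJ)/def2-SVP, gas phase, geometries and harmonic frequencies included; in this class one molecule passes through the saddle point; each barrier is taken from the minimum at the reactant end of the path. The energy that vibrations keep at absolute zero, the zero-point energy, differs between starting point and saddle point: that difference is added to the electronic barrier. This step's barrier is 67.5 kcal/mol in electronic energy and 63.1 kcal/mol with zero-point energy: a correction of -4.4 kcal/mol. Counted over 41 of the class's steps, the correction has a median of -4.3 kcal/mol; the middle four fifths reach from -5.2 kcal/mol to -3.6 kcal/mol; the step told here lies inside that range. The rule to carry over: electronic barrier less 4.3 kcal/mol gives the barrier with zero-point energy, within 0.9 kcal/mol for at least four in five counted steps. 67.5 kcal/mol less 4.3 kcal/mol leaves 63.2 kcal/mol; computed: 63.1 kcal/mol; the gap, 0.1 kcal/mol, lies inside the margin.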